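At the reactant end of the path, every atom still carries the bonds drawn for it in the two partners. The step under discussion is `CC(=O)/[CH:3]=[N+:4](/C)[CH2-:1].C/[CH:8]=[CH:9]/C=O>>CC(=O)[C@@H:3]1[N:4](C)[CH2:1][C@H:8](C)[C@H:9]1C=O`. The step drawn here, read from left to right, is a 1,3-dipolar cycloaddition of an azomethine ylide to an alkene.

The partner that holds N4 has three groups on that nitrogen's side of the drawing: a methyl group on N4 itself, a methylene end at C1, and C3, which bears a ketone group. N4 carries the formal positive charge and C1 the formal negative charge. In the other partner, C8 bears a methyl group, C9 bears a formyl group, and a double bond joins the two carbons. Two bonds form, C3-C9 and C1-C8, and C9-C8 and C3-N4 each drop to a single bond. The drawn product contains a five-membered ring with one nitrogen. Its ring carbons C3, C8 and C9 are stereocentres, and N4 and C1 carry no formal charge there. The transition state on this path is endo, with the formyl group as the reference group. What the structures leave open is where that transition state lies, how high it stands, and how the two new bonds share the work.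

Two conventions apply to the numbers in this discussion. Here, what follows is electronic energy at B3LYP-D3(BJ)/def2-SVP in the gas phase, with each barrier counted from the complex of the two partners, wherever nothing else is named. By bond order is meant the Wiberg bond order in the IAO basis, by charge the IAO charge.

The atoms to examine are the two pairs C1 with C8 and C3 with C9. In the calculation, the point at 25% of the stretch of the path in which the bonds change has an electronic energy at B3LYP-D3(BJ)/def2-SVP in the gas phase of 3.9 kcal/mol above the complex of the two partners, with 2.70 Å for C3-C9 (bond order 0.12), 2.25 Å for C1-C8 (0.33).

Where does the transition state lie? The transition state comes at 26% of the stretch of the path in which the bonds change.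

How high does it stand? The calculation finds a 4.0 kcal/mol barrier in electronic energy above the complex of the two partners at B3LYP-D3(BJ)/def2-SVP in the gas phase. Beside it stands a 6.7 kcal/mol barrier in electronic energy above the complex of the two partners at ωB97M-V/def2-TZVP//B3LYP-D3(BJ)/def2-SVP in the gas phase.

How far have the two forming bonds come at that saddle point? The two forming bonds have made 23% of their change in bond order at the transition state, on average: by that measure (under 40% early, over 60% late) it is early; where it lies on the way, in per cent of the stretch, is another measure.

Which of the two has come further there? C1-C8 is further along than C3-C9 at the transition state.

Do the two bonds change together or one after the other? Along the path C1-C8 changes before C3-C9. In numbers, C1-C8 is half changed at 35% of the stretch of the path in which the bonds change, and C3-C9 is half changed at 72% of that stretch. The path has a single stage.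

The pair to examine next is again C3 with C9, now beside C1 with C8. On the computed path, the point at 49% of the stretch of the path in which the bonds change has an electronic energy at B3LYP-D3(BJ)/def2-SVP in the gas phase of 2.5 kcal/mol below the complex of the two partners, with 2.53 Å for C3-C9 (bond order 0.27), 1.81 Å for C1-C8 (0.75).

From the point at 49% of that stretch the energy has 30.2 kcal/mol yet to fall to the minimum at the product end of the path. The step as a whole has a reaction energy that comes to -32.7 kcal/mol in electronic energy between the minima at the two ends of the path at B3LYP-D3(BJ)/def2-SVP in the gas phase. This step's reaction energy is better taken from ωB97M-V/def2-TZVP, which on the same geometries gives -42.2 kcal/mol.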